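`O=[C:5]=[CH:6]Cl.CC(C)[CH:3]=[O:1]>>CC(C)[C@H:3]1[C@@H:6](Cl)[C:5](=O)[O:1]1`

`O=[C:5]=[CH:6]Cl.C1CC1[CH:3]=[O:1]>>O=[C:5]1[C@H:6](Cl)[C@H:3](C2CC2)[O:1]1`

One class holds both reactions shown: taken from left to right as drawn, either one is a [2+2] cycloaddition of a ketene with a carbonyl compound to a beta-lactone.

The single change from the isopropyl member to the cyclopropyl member is the group on C3: an isopropyl group in the one, a cyclopropyl group in the other. The left-hand side of each reaction holds two molecules: the ketene, with C5 double-bonded to C6 and chlorine on C6, and an aldehyde, with C3 double-bonded to O1. The right-hand side holds one molecule, a beta-lactone with a four-membered ring. That ring consists of C3, C6, C5 and O1. The right-hand side has two new bonds, C6-C3 and C5-O1. C6-C5 drops to a single bond, and C3-O1 drops to a single bond. On the left-hand side the changed group is attached to the carbonyl carbon C3; on the right-hand side it stands on that atom as a ring carbon, in both cases directly on an atom whose bonds change.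

Lower means more negative or less positive, and a lower member is named only where the two differ by more than 1.0 kcal/mol; right-hand side less left-hand side, taken between the separate, relaxed molecules of the two sides: that is either member's reaction energy; the structures of reactants and products were optimised once, at B3LYP-D3(BJ)/def2-SVP, and both levels use them; what is compared throughout is the electronic reaction energy in the gas phase.

The isopropyl member's reaction energy at B3LYP/def2-SVP amounts to -32.6 kcal/mol, the cyclopropyl member's to -29.2 kcal/mol: a difference of 3.4 kcal/mol, and the isopropyl member lies lower.

For the reaction energy at B3LYP-D3(BJ)/def2-SVP the calculation returns -38.4 kcal/mol for the isopropyl member and -34.8 kcal/mol for the cyclopropyl member, so that the isopropyl member lies 3.6 kcal/mol lower.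

The difference, the cyclopropyl member's reaction energy less the isopropyl member's, is itself a reaction energy: that of a formal exchange, the cyclopropyl member's reaction run forwards and the isopropyl member's run backwards.

As the level changes, the isopropyl member's reaction energy shifts by -5.8 kcal/mol, the cyclopropyl member's by -5.6 kcal/mol: the difference goes from +3.4 kcal/mol to +3.6 kcal/mol, a change of 0.2 kcal/mol.

In this class, where 461 pairs of 357 reactions are counted, the median shift of a reaction energy is 5.4 kcal/mol in size, the median change of a difference 0.9 kcal/mol; eight in ten differences change by 1.5 kcal/mol or less; a lower member can be named at B3LYP/def2-SVP in 396 pairs: at B3LYP-D3(BJ)/def2-SVP the same member is lower in 379, the other in none, and the call is too close in 17; this pair is one of the pairs counted for the class.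

If a further pair from the class is to be judged, estimate the difference at B3LYP-D3(BJ)/def2-SVP by the one at B3LYP/def2-SVP; eight times out of ten the two lie within 1.5 kcal/mol; in 379 of the 396 ranked pairs the lower member stays the same; a difference changes by 0.9 kcal/mol in the median, a reaction energy on its own shifts by 5.4 kcal/mol: at least twice as much; the accuracy of either level is not what these counts test.

Carried over unchanged, this pair's difference would be off by 0.2 kcal/mol, within the 1.5 kcal/mol allowed; the ranking is the same both times: the isopropyl member lies lower at B3LYP/def2-SVP and at B3LYP-D3(BJ)/def2-SVP.

How often such an estimate holds was counted on some computed cases of the class; for further cases it may hold less often.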